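`Clc1ccccc1[C:5]1=[CH:3][CH2:4]O[CH2:6]1>>Clc1ccccc1-[c:5]1[cH:3][cH:4]o[cH:6]1.[H][H]`

`COC(=O)C[C:5]1=[CH:3][CH2:4]O[CH2:6]1>>COC(=O)C[c:5]1[cH:3][cH:4]o[cH:6]1.[H][H]`

Read from left to right, both reactions drawn here are of one class: each is a loss of dihydrogen from a five-membered ring (a 1,4-elimination across the ring).

One change separates the two drawings, the group on C5: the 2-chlorophenyl member has a benzene ring there, with a chlorine on the carbon beside the attachment point, and the (methoxycarbonyl)methyl member has a methylene carbon carrying a methyl ester. The rest of each reactant is the same dihydrofuran: a ring of five atoms, four carbons and one oxygen, with one double bond in the ring. Ring layout for both members: C5 is double-bonded to C3, and C4 and C6 are the two saturated carbons, each bonded to the ring oxygen. C4 holds H4 and C6 holds H6. H4-C4 breaks, C6-H6 breaks, and H4-H6 forms, so two bonds break and one forms. Inside the ring, C3-C5 drops to a single bond, while C4-C3 and C5-C6 each rise to a double bond. Where the changed group sits: on C5, which holds neither departing hydrogen. C5 is bonded directly to C6, the carbon holding H6, and to C3, which is bonded to C4, the carbon holding H4. Products in both members: dihydrogen and a furan with the group still on C5.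

At 1.0 kcal/mol or less a gap counts as too close to call; one set of geometries, from B3LYP-D3(BJ)/def2-SVP, serves both levels; both members' barriers are counted from the reactant at its lowest located minimum; the barriers are told in electronic energy, in the gas phase.

The barriers at B3LYP-D3(BJ)/def2-SVP are 50.4 kcal/mol for the 2-chlorophenyl member and 51.7 kcal/mol for the (methoxycarbonyl)methyl member, a gap of 1.3 kcal/mol with the 2-chlorophenyl member as the lower.

The 2-chlorophenyl member comes to a barrier of 53.1 kcal/mol at ωB97M-V/def2-TZVP, the (methoxycarbonyl)methyl member to one of 54.2 kcal/mol; between the two lies a gap of 1.1 kcal/mol, the 2-chlorophenyl member being the lower.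

The change from B3LYP-D3(BJ)/def2-SVP to ωB97M-V/def2-TZVP moves the 2-chlorophenyl member's barrier by +2.7 kcal/mol and the (methoxycarbonyl)methyl member's by +2.5 kcal/mol: the gap (the (methoxycarbonyl)methyl member's barrier less the 2-chlorophenyl member's) goes from +1.3 kcal/mol to +1.1 kcal/mol and so moves by 0.2 kcal/mol.

Across 213 counted pairs of 178 reactions in this class, the sizes of the moves have these medians: 2.7 kcal/mol for a barrier, 0.1 kcal/mol for a gap; for eight of ten gaps the move is 0.3 kcal/mol or less; counted over the 60 pairs whose gap is called at B3LYP-D3(BJ)/def2-SVP: the same order at ωB97M-V/def2-TZVP in 56, the other order in none, too close to call in 4; the count holds this pair too.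

With a further pair of the class in view, take the gap at B3LYP-D3(BJ)/def2-SVP as the estimate of the gap at ωB97M-V/def2-TZVP, usually to within 0.3 kcal/mol; a single barrier is another matter: its median move, 2.7 kcal/mol, is at least twice the gap's, 0.1 kcal/mol; the 0.3 kcal/mol comes from the spread of the gaps' moves and holds nothing of the error of either level.

Worked on this pair: a move of 0.2 kcal/mol, within the 0.3 kcal/mol that eight of ten keep; the order of the two holds, with the 2-chlorophenyl member the lower at B3LYP-D3(BJ)/def2-SVP as at ωB97M-V/def2-TZVP.

How often such an estimate holds was counted on some computed cases of the class; for further cases it may hold less often.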